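A sulfone group and a ring double bond bearing an aryl group sit at the reacting atoms of `N#Cc1ccc([C:8]2=[CH:2][CH2:1][S:9](=O)(=O)[CH2:6]2)cc1>>N#Cc1ccc([C:8]([CH:2]=[CH2:1])=[CH2:6])cc1.O=[S:9]=O`. As drawn, from left to right, this step is a cheletropic loss of sulfur dioxide from a 3-sulfolene to a diene. The ring of the reactant has five members: S9, C1, C2, C8 and C6. S9 bears two oxygen atoms, each drawn with a double bond, and its two neighbours in the ring, C1 and C6, are methylene carbons with two hydrogens each. C1 is bonded to C2, which bears one hydrogen. C6 is bonded to C8, which bears no hydrogen and carries the aryl group. C2 and C8 share the ring double bond. The aryl group is a benzene ring with a cyano group para to C8, and no bond of that ring or of the cyano group changes. The four carbons C1, C2, C8 and C6 form one unbroken chain within the ring, and S9 bridges the two ends of that chain. Two bonds break: C1-S9 and C6-S9. S9 leaves with its two oxygen atoms as sulfur dioxide, and the ring is gone. No bond forms between atoms that are unbonded in the reactant. C1-C2 rises to a double bond, C8-C6 rises to a double bond, and C2-C8 drops to a single bond. The new organic molecule is an open chain with C1 and C6 as terminal methylene carbons, and C8 still bears the aryl group. Both barriers are electronic energies in the gas phase, counted from the reactant at its lowest located minimum, on geometries from B3LYP-D3(BJ)/def2-SVP. From M06-2X/def2-TZVP to ωB97M-V/def2-TZVP this step's barrier goes from 31.7 kcal/mol to 33.6 kcal/mol: by +1.9 kcal/mol. Of its class 477 steps are computed alike: for them that move has a median of +2.1 kcal/mol, and eight of ten lie between +1.7 kcal/mol and +2.7 kcal/mol: this step lies inside that span. Add the class's median to a barrier at M06-2X/def2-TZVP: in eight of ten or more of these steps the sum lay within 0.6 kcal/mol of the barrier at ωB97M-V/def2-TZVP; on a next step of the class allow for as much. For this step the sum is 33.8 kcal/mol and the barrier at ωB97M-V/def2-TZVP 33.6 kcal/mol: 0.2 kcal/mol apart, within the allowance.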